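Start with the drawing. The 3,5-difluorophenyl compound `CC[C@@:3]1(c2cc(F)cc(F)c2)[CH2:9][C:7](=O)[O:8]1` is an ester closed into a four-membered ring, and its partner `CC[C@@:3]1(c2cccc(Cl)c2)[CH2:9][C:7](=O)[O:8]1` differs from it in the aryl group alone. In both, the ring carbon C3 carries an ethyl group and an aryl group. C3 is bonded to the methylene carbon C9 and to the ring oxygen O8. C7, the carbonyl carbon, is bonded to both C9 and O8.

The reaction as drawn is `CC[C@@:3]1(c2cc(F)cc(F)c2)[CH2:9][C:7](=O)[O:8]1>>CC[C:3](c1cc(F)cc(F)c1)=[CH2:9].O=[C:7]=[O:8]`, and the other member runs as `CC[C@@:3]1(c2cccc(Cl)c2)[CH2:9][C:7](=O)[O:8]1>>CC[C:3](c1cccc(Cl)c1)=[CH2:9].O=[C:7]=[O:8]`. C9-C7 and C3-O8 break, C9-C3 rises to a double bond and O8-C7 rises to a double bond. Carbon dioxide leaves, and an alkene stays behind with C9 as its methylene end.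

The change lies in the aryl group on C3, an atom that loses a bond. One member has a fluorine at each meta position of that ring, and the other has a chlorine at one meta position. The halogens stand away from the reacting atoms.

The forecaster pictured positive character building on C3 at the transition state. It reasoned that anything pulling electrons out of the aryl ring would raise the barrier. It judged chlorine and fluorine comparable in their pull from a meta position. Two fluorines should then leave the ring less able to support that charge than one chlorine would. The forecaster expected the 3-chlorophenyl member to have the lower barrier, and it guessed a figure for the gap.

Unless something else is named, an energy here is an electronic energy at ωB97M-V/def2-TZVP on geometries from B3LYP-D3(BJ)/def2-SVP in the gas phase, and a barrier is counted from the reactant at its lowest located minimum. On the order of the two members, the blind forecast that the 3-chlorophenyl member would have the lower barrier holds: the barrier in electronic energy above the reactant at its lowest located minimum at ωB97M-V/def2-TZVP//B3LYP-D3(BJ)/def2-SVP in the gas phase for the 3,5-difluorophenyl member, 40.2 kcal/mol, is higher than that for the 3-chlorophenyl member, 39.1 kcal/mol. The blind forecast of 1.5 kcal/mol for the gap by which the 3-chlorophenyl member would lie below the other, both barriers taken in electronic energy above the reactant at its lowest located minimum at ωB97M-V/def2-TZVP//B3LYP-D3(BJ)/def2-SVP in the gas phase, came out 0.4 kcal/mol too large, which counts as a hit. Read from one member to the other, the barrier in electronic energy above the reactant at its lowest located minimum at ωB97M-V/def2-TZVP//B3LYP-D3(BJ)/def2-SVP in the gas phase of the 3-chlorophenyl member lies 1.1 kcal/mol below that of the 3,5-difluorophenyl member.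

Now the two transition states. The bond orders are of Wiberg's kind, in the IAO basis and the charges are IAO charges, at B3LYP-D3(BJ)/def2-SVP. The opening question concerns C3-O8, the bond at the carbon that holds the aryl group, and how it stands beside C9-C7. At the transition state of the 3,5-difluorophenyl member, C3-O8 is further along than C9-C7, and at the transition state of the 3-chlorophenyl member, C3-O8 is further along than C9-C7. Across the remaining features of these structures, the two members are about the same in the mean share of their change in bond order that the two breaking bonds have made, the charge on C9, the charge on C3, the charge on O8, the charge on C7 and the synchronicity, all at the transition state. As for the place of the saddle point along the path, the transition state is central in both members.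

The step ends at the alkene and carbon dioxide, and there the reaction energy in electronic energy between the separate, relaxed molecules of the two sides at ωB97M-V/def2-TZVP//B3LYP-D3(BJ)/def2-SVP in the gas phase for the 3,5-difluorophenyl member, -6.5 kcal/mol, and that for the 3-chlorophenyl member, -6.2 kcal/mol, are about the same. Last comes the pair of barriers on the energies of the geometry optimisation itself: the barrier in electronic energy above the reactant at its lowest located minimum at B3LYP-D3(BJ)/def2-SVP in the gas phase for the 3,5-difluorophenyl member, 34.0 kcal/mol, and that for the 3-chlorophenyl member, 33.2 kcal/mol, are about the same.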